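The bonds to make and break are plain from the drawing, `C[C:5]#[CH:7].C[S:6][OH:4]>>C/[CH:5]=[CH:7]/[S@:6](C)=[O:4]`: O4-H4 breaks, H4 moves onto C5 to form C5-H4, and S6 forms the new bond C7-S6 to the other end of the alkyne. The alkyne is propyne, a three-carbon chain with its triple bond at the end: C7 is the terminal carbon and carries one hydrogen, and C5 is the inner carbon and carries the methyl group. The other partner is methanesulfenic acid, in which a methyl group sits on S6, S6 is joined to O4, and O4 carries H4. What comes out is a vinyl sulfoxide: C5-C7, a triple bond in the propyne, is now a double bond drawn as (E), C5 bears the former H4 next to its methyl group, C7 bears S6 next to its own hydrogen, and O4, stripped of H4, stands on S6 as a doubly bonded oxygen.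

For this reaction's class there is a card (the numbers of one class's reactions, counted together), made from 30 reactions that we computed ourselves; as drawn, each is a syn addition of a sulfenic acid to an alkyne over five centres, giving the vinyl sulfoxide; all of them pair a terminal alkyne with methanesulfenic acid or another sulfenic acid; where a reaction has more than one path, the card counts the one that forms the new stereogenic double bond in the (E) form; each holds 6 to 12 non-hydrogen atoms in all. All energies here are electronic, at ωB97M-V/def2-TZVP//B3LYP-D3(BJ)/def2-SVP in the gas phase, and a barrier is measured from the separated molecules. Half of the card's barriers lie under 14.8 kcal/mol, half over it; the middle eight tenths reach from 10.9 kcal/mol to 16.9 kcal/mol. For a member left out, the estimate by the others' median lies 1.7 kcal/mol from its calculated barrier on the mean; it comes within two kcal/mol for 60% of the members. This reaction's own estimate, made without it, is 14.7 kcal/mol. 16.9 kcal/mol is the barrier from this reaction's own calculation. This barrier lies at the upper edge of the span in which eight of ten of the card's barriers lie, within 0.1 kcal/mol of that end. Estimate and calculation lie 2.2 kcal/mol apart, the estimate too low; on the mean the card errs by 1.7 kcal/mol, so this miss is the larger. At the saddle point, C5-H4 measures 1.43 Å to 1.56 Å in eight of ten of the card's reactions, 1.46 Å by the card's estimate and 1.46 Å in the calculation; C7-S6 measures 2.31 Å to 2.37 Å in eight of ten of the card's reactions, 2.33 Å by the card's estimate and 2.34 Å in the calculation; O4-H4 measures 1.10 Å to 1.17 Å in eight of ten of the card's reactions, 1.16 Å by the card's estimate and 1.16 Å in the calculation.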